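I start with what is drawn. The diene is `FC(F)(F)[C:6]([CH:2]=[CH2:9])=[CH2:5]`. C6 carries the trifluoromethyl group. C6 is double-bonded to the methylene C5 and single-bonded to C2, and C2 is double-bonded to the methylene C9. The other molecule is `O=C[C:4](Br)=[CH2:8]`. C4 carries the bromine and the aldehyde group, and C8 is its plain methylene end.

Now I connect them. The product is `O=C[C@@:4]1(Br)[CH2:5][C:6](C(F)(F)F)=[CH:2][CH2:9][CH2:8]1`. C9-C8 forms. C5-C4 forms. C9-C2 drops to a single bond, C6-C5 drops to a single bond, and C8-C4 drops to a single bond. C2-C6 rises to a double bond. The carbon with bromine and aldehyde ends up next to C5, one atom away from the carbon with the trifluoromethyl group. The product as drawn is a cyclohexene.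

At the saddle point the reacting atoms form a ring of six atoms. The diene is s-cis there and the approach is endo. The saddle point and the minima on both sides were optimised at B3LYP-D3(BJ)/def2-SVP. Every other level is a single point on those geometries.

I fix the convention now: unless something else is named, an energy here is an electronic energy at B3LYP-D3(BJ)/def2-SVP in the gas phase, and a barrier is counted from the separated molecules.

What do I want to know? How high is the barrier at the level of the geometries? What does each change of level do to that number? I take the levels by name, one after another.

I begin with a change of functional at the same basis set: in electronic energy in the gas phase, the change from B3LYP-D3(BJ)/def2-SVP to ωB97X-D/def2-SVP//B3LYP-D3(BJ)/def2-SVP raises the barrier, counted from the separated molecules, by 4.2 kcal/mol. Next I keep that functional and take the other basis set: in electronic energy in the gas phase, the change from B3LYP-D3(BJ)/def2-SVP to ωB97X-D/def2-TZVP//B3LYP-D3(BJ)/def2-SVP raises the barrier, counted from the separated molecules, by 8.2 kcal/mol. Then the remaining level: in electronic energy in the gas phase, the change from B3LYP-D3(BJ)/def2-SVP to ωB97M-V/def2-TZVP//B3LYP-D3(BJ)/def2-SVP raises the barrier, counted from the separated molecules, by 7.7 kcal/mol.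

Now the barriers themselves, in the same order. The starting value is a 7.4 kcal/mol barrier in electronic energy above the separated molecules at B3LYP-D3(BJ)/def2-SVP in the gas phase. The single point after the change of functional yields an 11.6 kcal/mol barrier in electronic energy above the separated molecules at ωB97X-D/def2-SVP//B3LYP-D3(BJ)/def2-SVP in the gas phase. With the other basis set I get a 15.6 kcal/mol barrier in electronic energy above the separated molecules at ωB97X-D/def2-TZVP//B3LYP-D3(BJ)/def2-SVP in the gas phase. The remaining single point comes out as a 15.1 kcal/mol barrier in electronic energy above the separated molecules at ωB97M-V/def2-TZVP//B3LYP-D3(BJ)/def2-SVP in the gas phase.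

What about the energy of the whole reaction? I go through the same four levels. The calculation starts with a reaction energy in electronic energy between the separate, relaxed molecules of the two sides at B3LYP-D3(BJ)/def2-SVP in the gas phase that comes to -51.9 kcal/mol. Then comes a reaction energy in electronic energy between the separate, relaxed molecules of the two sides at ωB97X-D/def2-SVP//B3LYP-D3(BJ)/def2-SVP in the gas phase that comes to -58.6 kcal/mol. After it stands a reaction energy in electronic energy between the separate, relaxed molecules of the two sides at ωB97X-D/def2-TZVP//B3LYP-D3(BJ)/def2-SVP in the gas phase that comes to -51.0 kcal/mol. The list closes with a reaction energy in electronic energy between the separate, relaxed molecules of the two sides at ωB97M-V/def2-TZVP//B3LYP-D3(BJ)/def2-SVP in the gas phase that comes to -51.9 kcal/mol.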